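Start with what stays the same in both reactions. Here is the first of them, with its reacting atoms numbered: `C/[CH:2]=[CH:4]/[CH2:5][B-:7](F)(F)[N+:6](C1CC1)=[CH2:8]>>C[C@H:2]([CH2:8][N:6](C1CC1)[B:7](F)F)[CH:4]=[CH2:5]`. Boron, B7, carries two fluorines and is bonded to N6 and to C5. From C5 a chain runs through C4 to C2, a double bond joins C4 and C2, and C2 carries a methyl group. N6 also holds C8, a methylene end, by a double bond. Count along the line from C8 through N6, B7, C5 and C4 to C2 and you have six atoms, with C2 and C8 at its two ends. What happens to them? C2-C8 forms and C5-B7 breaks in the same step. Along the way C4-C5 rises to a double bond, C2-C4 drops to a single bond and N6-C8 drops to a single bond. Both reactions share these changes.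

What differs? One group, the remaining substituent on N6: a cyclopropyl group in the first reaction and a cyanomethyl group in the second, `[CH2:8]=[N+:6](CC#N)[B-:7](F)(F)[CH2:5]/[CH:4]=[CH:2]/C`. Where does it sit? It stands on N6, the atom bonded to both C8, which gains the new bond, and B7, which loses the old one. The group is next to the action on both sides. Two questions are open. What does this one swap do to the barrier? And what differs between the two transition states?

Now to the energies. Unless the sentence names something else, read every energy as electronic energy at ωB97M-V/def2-TZVP on geometries from B3LYP-D3(BJ)/def2-SVP in the gas phase and every barrier as measured from the reactant at its lowest located minimum. You want the effect of the swap, and in the calculation going from the cyclopropyl member to the cyanomethyl member lowers the barrier in electronic energy above the reactant at its lowest located minimum at ωB97M-V/def2-TZVP//B3LYP-D3(BJ)/def2-SVP in the gas phase by 3.3 kcal/mol, from 9.5 kcal/mol to 6.2 kcal/mol.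

To look inside each transition state you need one more convention. The bond orders are of Wiberg's kind, in the IAO basis and the charges are IAO charges, at B3LYP-D3(BJ)/def2-SVP. Where on the path do the two saddle points stand? The transition state is early in both members.

Take the new bond at C8 now. How long is it at the saddle point? In the optimised structures, C2-C8 at the transition state of the cyanomethyl member, 2.18 Å, is longer than that bond at the transition state of the cyclopropyl member, 2.07 Å. Then turn to the bond that breaks at B7, the other atom joined to N6. How long is that one? In the computed saddle points, C5-B7 at the transition state of the cyclopropyl member, 1.82 Å, is longer than that bond at the transition state of the cyanomethyl member, 1.75 Å.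

What about the charges on the reacting atoms? The two members are about the same in the charge on C2, the charge on C5, the charge on B7 and the charge on C8, all at the transition state. And where does the step end? Computed through to the product, the reaction energy in electronic energy between the reactant and the product, each at its lowest located minimum at ωB97M-V/def2-TZVP//B3LYP-D3(BJ)/def2-SVP in the gas phase for the cyclopropyl member, -25.7 kcal/mol, is higher than that for the cyanomethyl member, -27.3 kcal/mol. On the level that produced the geometries, the barrier in electronic energy above the reactant at its lowest located minimum at B3LYP-D3(BJ)/def2-SVP in the gas phase for the cyanomethyl member, 3.0 kcal/mol, is lower than that for the cyclopropyl member, 6.6 kcal/mol.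

Does the C5-B7 distance at the transition state go along with the barrier here?

In this pair the lower barrier in electronic energy above the reactant at its lowest located minimum at ωB97M-V/def2-TZVP//B3LYP-D3(BJ)/def2-SVP in the gas phase goes with the shorter C5-B7 distance at the transition state.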